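Question: for the rearrangement `C[CH:6](C)[C:5](=O)[C:9](N)=[CH2:2]>>C[CH:6](C)[C:9]1(N)[C:5](=O)[CH2:2]1`, where along the path does the transition state lie, in what sequence do the bonds change, and how high is the barrier?

Start with what the drawn structures show. In the reactant `[CH2:2]=[C:9](N)[C:5](=O)[CH:6](C)C` the carbonyl carbon C5 carries the isopropyl carbon C6 on one side and the alkene carbon C9 on the other. C9 bears the amino group and is doubly bonded to the terminal methylene carbon C2. In the product `C[CH:6](C)[C:9]1(N)[CH2:2][C:5]1=O` the atoms C9, C5 and C2 make up a three-membered ring that still holds the carbonyl group, and C9 carries both the amino group and the isopropyl group. To get there, C6-C9 forms and C5-C2 forms, C6-C5 breaks, and C9-C2 drops to a single bond. At the transition state the reacting atoms C6, C5, C9 and C2 form a ring of four atoms.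

What would one expect from the structures alone? The forecaster pictured the step as a shift of the isopropyl group to the neighbouring carbon plus a ring closure. The forecaster reasoned that the carbonyl carbon would become an acyl-like centre on giving up the isopropyl group and would only then need to be satisfied by closing onto the methylene end. It therefore expected the migration to go ahead, with C6-C5 changing before C5-C2. The path was expected to pass one transition state but to run in two stages, a shift and then a closure. The forecaster argued that a conjugated open-chain reactant going to a small-ring ketone should be an uphill step, so the transition state should come late. For the barrier the forecaster thought that cutting a carbon-carbon bond at a carbonyl carbon and building the small ring should both be costly, and it guessed a height on that ground.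

Now follow the calculated path from the reactant end. Two conventions are needed. On energies, unless something else is named, an energy here is an electronic energy at B3LYP-D3(BJ)/def2-SVP in the gas phase, and a barrier is counted from the minimum at the reactant end of the path. On bonds, bond orders are Wiberg bond orders in the IAO basis.

The place to look at the start of the stretch is the gap between C5 and C2, set against the bond that still ties the isopropyl carbon to the carbonyl carbon: at 1% of the stretch of the path in which the bonds change the electronic energy at B3LYP-D3(BJ)/def2-SVP in the gas phase is 29.5 kcal/mol above the minimum at the reactant end of the path, with C6-C9 at 2.50 Å (bond order 0.01), C5-C2 at 2.07 Å (0.14), C6-C5 at 1.54 Å (0.93).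

Next, go to the middle of the stretch and look at the same three contacts again, asking which of them now counts as a bond: at 50% of that stretch the energy is 77.1 kcal/mol, with C6-C9 at 2.27 Å (bond order 0.20), C5-C2 at 1.58 Å (0.81), C6-C5 at 1.81 Å (0.56).

Where is the top? In the calculation, the transition state comes at 51% of the stretch of the path in which the bonds change. On its position: the blind forecast that the transition state would be late does not hold: judged by how far the bond changes have come, the transition state is central.

Which bond moves when? C5-C2 reaches half of its change at 23% of the stretch of the path in which the bonds change, and C6-C5 reaches half of its change at 54% of that stretch. For the new bond to the isopropyl carbon, C6-C9 reaches half of its change at 71% of that stretch. The blind forecast that C6-C5 would change before C5-C2 along the path does not hold: along the path C6-C5 lags behind C5-C2. As to the number of stages, the forecast that the path would run in two stages does not hold: along the path the bonds change in one stage.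

How high is the climb? The path's own top corresponds to a barrier in electronic energy above the minimum at the reactant end of the path at B3LYP-D3(BJ)/def2-SVP in the gas phase that comes to 77.1 kcal/mol. A single-point energy on the same geometries yields a barrier in electronic energy above the minimum at the reactant end of the path at ωB97M-V/def2-TZVP//B3LYP-D3(BJ)/def2-SVP in the gas phase that comes to 77.3 kcal/mol. For the height, the blind forecast of 46.0 kcal/mol for the barrier in electronic energy above the minimum at the reactant end of the path at B3LYP-D3(BJ)/def2-SVP in the gas phase lies 31.1 kcal/mol under the calculated value.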